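Which bonds change when this nitrous oxide meets this alkene, and between which labelled atoms?

Begin at the reacting atoms, in the reaction as drawn: `[N-:2]=[N+:7]=[O:9].CC(=O)OC[C:6]1=[CH:1]CCC1>>CC(=O)OC[C@:6]12CCC[C@H:1]1[O:9][N:7]=[N:2]2`. As drawn, from left to right, this step is a 1,3-dipolar cycloaddition of nitrous oxide to an alkene.

The three-atom partner is a chain joined by two double bonds: N2 at one end with the formal negative charge, N7 in the middle with the formal positive charge, and O9 at the other end. The alkene partner is a cyclopentene ring whose double bond runs between C1 and C6. C6 carries an acetoxymethyl arm, a methylene group whose oxygen belongs to an acetate ester group, and C1 carries one hydrogen. Each of these two carbons also has a ring methylene next to it.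

On the right stands one bicyclic molecule with no formal charges. The new bonds are O9-C1, at the carbon bearing the hydrogen, and N2-C6, at the carbon bearing the arm. O9-N7 drops to a single bond, and C1-C6 drops to a single bond. A five-membered ring of C1, O9, N7, N2 and C6 closes, with a double bond between the two nitrogens, and it shares C1-C6 with the carbocycle. Both fusion carbons, C1 and C6, are drawn with a defined configuration.

A reaction energy is the difference between the separate, relaxed molecules of the two sides; one set of geometries, optimised at B3LYP-D3(BJ)/def2-SVP, serves both levels; all energies are electronic energies in the gas phase. From M06-2X/def2-TZVP to ωB97M-V/def2-TZVP this step's reaction energy goes from -14.0 kcal/mol to -16.5 kcal/mol: a shift of -2.5 kcal/mol. Over 152 counted steps of this class, the same change of level shifts the reaction energy by -2.5 kcal/mol in the median, by -3.0 kcal/mol to -1.8 kcal/mol in eight of ten; this step is among those counted and lies inside that span. On a further step of the class, the reaction energy at ωB97M-V/def2-TZVP is estimated as the one at M06-2X/def2-TZVP less 2.5 kcal/mol; 0.7 kcal/mol is the margin (how far that span reaches from its median); that margin is on the change of level alone. On this step -14.0 kcal/mol less 2.5 kcal/mol gives -16.5 kcal/mol, which is the value computed at ωB97M-V/def2-TZVP to the tenth.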